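`C[C:9]1=[C:1](c2cccc(F)c2)[C@@H:8]2CC[C@H:5]1[C:3]2=[O:4]>>C[C:9]1=[CH:5]CC[CH:8]=[C:1]1c1cccc(F)c1.[C-:3]#[O+:4]`

`C[C:9]1=[C:1](Oc2ccccc2)[C@H:8]2CC[C@@H:5]1[C:3]2=[O:4]>>C[C:9]1=[CH:5]CC[CH:8]=[C:1]1Oc1ccccc1.[C-:3]#[O+:4]`

One class holds both reactions shown: taken from left to right as drawn, either one is a cheletropic loss of carbon monoxide from a cyclic ketone to a diene.

The single change between the two structures sits on C1: the 3-fluorophenyl member carries a 3-fluorophenyl ring there, bonded through a ring carbon, and the phenoxy member carries a phenoxy group, bonded through its oxygen. From here on, the account covers both reactions. On the left-hand side stands one molecule, a bicyclic ketone: C8 and C5 are the bridgeheads, C3 with its carbonyl oxygen O4 is the one-atom bridge between them, and C1 and C9, joined by a double bond, form a two-atom bridge. On the right-hand side stand two molecules: a six-membered ring with two carbon-carbon double bonds, and carbon monoxide. C8-C3 and C5-C3 break. C3 and O4 make up the carbon monoxide, with C3-O4 drawn as a triple bond. C8-C1 rises to a double bond, C9-C5 rises to a double bond, and C1-C9 drops to a single bond. The diene runs C8, C1, C9, C5. The changed group stands on C1 on each side, which puts it directly on an atom whose bonds change. C1 is also bonded to C8, one end of a breaking bond.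

Right-hand side less left-hand side, taken between the separate, relaxed molecules of the two sides: that is either member's reaction energy; reaction energies are ranked with their signs, the more negative being the lower, and not ranked at 1.0 kcal/mol or less apart; reactants and products keep the structures optimised at B3LYP-D3(BJ)/def2-SVP, at whichever level their energy is computed; the reaction energies compared are electronic ones, for the gas phase.

At B3LYP-D3(BJ)/def2-SVP the 3-fluorophenyl member shows a reaction energy of 14.1 kcal/mol, the phenoxy member one of 10.4 kcal/mol, so that the phenoxy member lies 3.7 kcal/mol lower.

The 3-fluorophenyl member's reaction energy at ωB97M-V/def2-TZVP amounts to 10.1 kcal/mol, the phenoxy member's to 6.8 kcal/mol; the phenoxy member's reaction energy is the lower of the two, by 3.3 kcal/mol.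

On paper, the phenoxy member's reaction forwards and the 3-fluorophenyl member's backwards add up to an exchange, whose energy is the phenoxy member's reaction energy less the 3-fluorophenyl member's.

The shifts from B3LYP-D3(BJ)/def2-SVP to ωB97M-V/def2-TZVP are -4.0 kcal/mol (the 3-fluorophenyl member) and -3.6 kcal/mol (the phenoxy member); the difference reads -3.7 kcal/mol at B3LYP-D3(BJ)/def2-SVP and -3.3 kcal/mol at ωB97M-V/def2-TZVP and so changes by 0.4 kcal/mol.

From 264 reactions of this class 320 pairs were formed and counted: one reaction energy shifts by 4.5 kcal/mol and a pair's difference by 0.5 kcal/mol (median sizes); in eight pairs out of ten the difference changes by 1.1 kcal/mol at most; 192 pairs can be ranked at B3LYP-D3(BJ)/def2-SVP, and at ωB97M-V/def2-TZVP the ranking is unchanged in 148, reversed in none and lost, as too close, in 44; this pair is part of that count.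

If the pair is a new one of this class, no correction is applied: the difference at B3LYP-D3(BJ)/def2-SVP is taken over at ωB97M-V/def2-TZVP, and eight times out of ten that misses by 1.1 kcal/mol or less; the lower member stays the lower in 148 of 192 pairs that can be ranked; the 0.5 kcal/mol of a difference compares with 4.5 kcal/mol for a reaction energy on its own: at least double; the counts compare one setting with the other and give no verdict on either level.

For this pair the rule is off by 0.4 kcal/mol, a miss within the 1.1 kcal/mol that covers eight pairs in ten; the phenoxy member stays the lower member, at B3LYP-D3(BJ)/def2-SVP and at ωB97M-V/def2-TZVP.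

How often such an estimate holds was counted on some computed cases of the class; for further cases it may hold less often.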